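In `[CH2:11]=[CH:7][CH2:2][O:3][c:10]1[cH:8][cH:5][cH:4]c(CO)c1` an allyl group hangs on the ether oxygen O3 through the methylene carbon C2, with C7 and the terminal carbon C11 completing the chain. O3 sits on the ring carbon C10, and the neighbouring ring carbon C8 carries only a hydrogen. A hydroxymethyl group stands on the ring carbon opposite C8, outside the reacting atoms. On the way to `[CH2:2]=[CH:7][CH2:11][C@H:8]1[CH:5]=[CH:4]C(CO)=C[C:10]1=[O:3]` the bond C8-C11 forms and the bond O3-C2 breaks. C10-O3 rises to a double bond and C2-C7 rises to a double bond, while C7-C11 drops to a single bond. The atoms O3, C2, C7, C11, C8 and C10 form a ring of six at the saddle point, in the boat shape; the changes in C8-C5 and C5-C4 lie outside that ring.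

The forecaster reasoned that the ring would give up its cyclic stabilisation in this step. It reasoned that the new carbonyl group and the new carbon-carbon bond should roughly pay for that cost and for the lost carbon-oxygen bond, so that the dienone would lie slightly below the ether. The hydroxymethyl group was expected to change little. The forecaster argued that a boat arrangement should cost more than a chair, and that this penalty would come on top of a barrier already raised by the sacrifice of the benzene ring.

An energy needs a convention: what follows is electronic energy at ωB97M-V/def2-TZVP on geometries from B3LYP-D3(BJ)/def2-SVP in the gas phase wherever nothing else is named, with each barrier counted from the reactant at its lowest located minimum. For the saddle point the calculation finds a 44.9 kcal/mol barrier in electronic energy above the reactant at its lowest located minimum at ωB97M-V/def2-TZVP//B3LYP-D3(BJ)/def2-SVP in the gas phase. On the height of the climb, the blind forecast of 38.0 kcal/mol for the barrier in electronic energy above the reactant at its lowest located minimum at ωB97M-V/def2-TZVP//B3LYP-D3(BJ)/def2-SVP in the gas phase lies 6.9 kcal/mol under the calculated value. The two sides are separated by a reaction energy of 7.9 kcal/mol in electronic energy between the separate, relaxed molecules of the two sides at ωB97M-V/def2-TZVP//B3LYP-D3(BJ)/def2-SVP in the gas phase. The blind forecast of -2.0 kcal/mol for the reaction energy in electronic energy between the separate, relaxed molecules of the two sides at ωB97M-V/def2-TZVP//B3LYP-D3(BJ)/def2-SVP in the gas phase lies 9.9 kcal/mol under the calculated value.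

The same saddle point can be quoted in other kinds of energy. As the vibrational ground level is included, going from electronic energy to electronic energy with zero-point energy at B3LYP-D3(BJ)/def2-SVP in the gas phase lowers the barrier, counted from the reactant at its lowest located minimum, by 1.8 kcal/mol. One kind further on, going from electronic energy to enthalpy at B3LYP-D3(BJ)/def2-SVP in the gas phase lowers the barrier, counted from the reactant at its lowest located minimum, by 2.0 kcal/mol. The next quantity is a 43.7 kcal/mol barrier in free energy (harmonic, 1 atm) above the reactant at its lowest located minimum at ωB97M-V/def2-TZVP//B3LYP-D3(BJ)/def2-SVP in the gas phase. With the softest vibrations handled differently, the result is a 43.5 kcal/mol barrier in free energy (low modes after Grimme, 1 atm) above the reactant at its lowest located minimum at ωB97M-V/def2-TZVP//B3LYP-D3(BJ)/def2-SVP in the gas phase. The standard state of a free energy for dissolved species is a fixed reference concentration of one mole per litre in place of a reference pressure. At that reference the optimised structures yield a 43.7 kcal/mol barrier in free energy (harmonic, 1 M) above the reactant at its lowest located minimum at ωB97M-V/def2-TZVP//B3LYP-D3(BJ)/def2-SVP in the gas phase.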